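`C/[N+:4]([CH2-:3])=[CH:2]/C.Cl[C:8]#[CH:1]>>C[N:4]1[CH2:3][C:8](Cl)=[CH:1][C@H:2]1C`

`C/[N+:4]([CH2-:3])=[CH:2]/C.COC[C:8]#[CH:1]>>COC[C:8]1=[CH:1][C@H:2](C)[N:4](C)[CH2:3]1`

The pair shown is made of two reactions of a single class: from left to right as drawn, a 1,3-dipolar cycloaddition of an azomethine ylide to an alkyne each time.

The same azomethine ylide stands on the left-hand side of the chloro member and of the methoxymethyl member: C2 is double-bonded to N4, and N4 is bonded to the methylene end C3, with a positive charge drawn on N4 and a negative one on C3. Its partner in each member is an alkyne with the triple bond C1-C8 and a hydrogen on C1. On the right-hand side of each member stands one neutral molecule, built around a five-membered ring of N4, C3, C8, C1 and C2. Two bonds form, C2-C1 and C3-C8, and the right-hand side has both of them where the left-hand side has neither. No bond breaks: C2-N4 drops to a single bond, C1-C8 drops to a double bond, and the charges on N4 and C3 are gone.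

The one group that is changed sits on C8, an atom whose bonds change. In the chloro member it is a chlorine atom, bonded directly to C8 at the end of the alkyne on the left-hand side and at the ring double bond on the right-hand side. In the methoxymethyl member a methylene carbon takes that place on C8 on each side, and it carries a methoxy group, whose oxygen stands two bonds away from C8.

The structures of reactants and products were optimised once, at B3LYP-D3(BJ)/def2-SVP, and both levels use them; for both members the reaction energy is taken between the separate, relaxed molecules of the two sides, right-hand side less left-hand side; only the level changes; the reaction energies stay electronic and in the gas phase; reaction energies are ranked with their signs, the more negative being the lower, and not ranked at 1.0 kcal/mol or less apart.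

At M06-2X/def2-TZVP, -88.0 kcal/mol is computed as the reaction energy of the chloro member, -81.1 kcal/mol as that of the methoxymethyl member: the chloro member is lower in reaction energy by 6.9 kcal/mol.

The chloro member's reaction energy at ωB97M-V/def2-TZVP amounts to -93.3 kcal/mol, the methoxymethyl member's to -86.3 kcal/mol; the difference comes to 7.0 kcal/mol, and the lower value belongs to the chloro member.

The difference, the methoxymethyl member's reaction energy less the chloro member's, is itself a reaction energy: that of a formal exchange, the methoxymethyl member's reaction run forwards and the chloro member's run backwards.

Putting ωB97M-V/def2-TZVP in place of M06-2X/def2-TZVP shifts the chloro member's reaction energy by -5.3 kcal/mol and the methoxymethyl member's by -5.2 kcal/mol; that takes the difference from +6.9 kcal/mol to +7.0 kcal/mol: a change of 0.1 kcal/mol.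

The count for this class covers 545 pairs built from 374 reactions: the median sizes are 5.4 kcal/mol for the shift of a reaction energy and 0.3 kcal/mol for the change of a difference; in eight pairs out of ten the change stays at 0.9 kcal/mol or less; a lower member can be named at M06-2X/def2-TZVP in 467 pairs: at ωB97M-V/def2-TZVP the same member is lower in 461, the other in none, and the call is too close in 6; that count includes this pair.

If a further pair from the class is to be judged, carry the difference at M06-2X/def2-TZVP over unchanged; eight times out of ten the difference at ωB97M-V/def2-TZVP lies within 0.9 kcal/mol of that; the ranking is kept in 461 of 467 ranked pairs; for a single reaction energy the median shift is 5.4 kcal/mol, two times the difference's 0.3 kcal/mol or more; the counts compare one setting with the other and give no verdict on either level.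

Held against that rule, this pair's difference changes by 0.1 kcal/mol, within the rule's 0.9 kcal/mol; the chloro member stays the lower member, at M06-2X/def2-TZVP and at ωB97M-V/def2-TZVP.

How often such an estimate holds was counted on some computed cases of the class; for further cases it may hold less often.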